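Start with what sits on the reacting atoms in `C1CO[B:9]([CH2:1][CH:7]=[CH2:6])O1.CCC[CH:3]=[O:4]>>CCC[C@@H:3]([CH2:6][CH:7]=[CH2:1])[O:4][B:9]1OCCO1`. What is on boron? B9 stands in a five-membered ring with two oxygens and a two-carbon bridge, and its third bond goes to C1, a methylene group. C1 is joined to C7, and C7 is double-bonded to the terminal methylene C6. And on the aldehyde? C3 bears a hydrogen and a propyl chain, and it is double-bonded to O4.

Which bonds must change? Compare the two sides, and you see that C6-C3 forms, B9-O4 forms and C1-B9 breaks. C7-C1 rises to a double bond, while C6-C7 and O4-C3 each drop to a single bond. The step drawn here, read from left to right, is an allylboration of an aldehyde.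

The saddle point and the minima on both sides were optimised at B3LYP-D3(BJ)/def2-SVP in the gas phase. At that saddle point the reacting atoms form a ring of six atoms, in a boat shape. Five other levels stand beside the geometry's own, each a single point on those geometries. So what becomes of the barrier when you change the level? Which way does each shift go, and how far? And what of the reaction energy?

Unless something else is named, an energy here is an electronic energy at B3LYP-D3(BJ)/def2-SVP in the gas phase, and a barrier is counted from the separated molecules. Take the shifts one at a time. For the first single point, in electronic energy in the gas phase, the change from B3LYP-D3(BJ)/def2-SVP to B3LYP/6-31G(d)//B3LYP-D3(BJ)/def2-SVP raises the barrier, counted from the separated molecules, by 11.0 kcal/mol. Staying with the basis set of that single point, in electronic energy in the gas phase, the change from B3LYP-D3(BJ)/def2-SVP to M06-2X/6-31G(d)//B3LYP-D3(BJ)/def2-SVP moves the barrier, counted from the separated molecules, by 0.1 kcal/mol, which counts as about the same. Now keep the functional of the second single point and take another basis set: in electronic energy in the gas phase, the change from B3LYP-D3(BJ)/def2-SVP to M06-2X/6-311+G(d,p)//B3LYP-D3(BJ)/def2-SVP raises the barrier, counted from the separated molecules, by 4.5 kcal/mol. Two single points remain, each with its own functional and basis set. For the first of them, in electronic energy in the gas phase, the change from B3LYP-D3(BJ)/def2-SVP to PBE0-D3(BJ)/def2-TZVP//B3LYP-D3(BJ)/def2-SVP raises the barrier, counted from the separated molecules, by 2.8 kcal/mol. For the second, in electronic energy in the gas phase, the change from B3LYP-D3(BJ)/def2-SVP to ωB97X-D/def2-SVP//B3LYP-D3(BJ)/def2-SVP raises the barrier, counted from the separated molecules, by 3.6 kcal/mol.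

What are the barriers themselves? Take them in the same order. The calculation starts from a barrier of 6.8 kcal/mol in electronic energy above the separated molecules at B3LYP-D3(BJ)/def2-SVP in the gas phase. The first single point comes to a barrier of 17.8 kcal/mol in electronic energy above the separated molecules at B3LYP/6-31G(d)//B3LYP-D3(BJ)/def2-SVP in the gas phase. The second yields a barrier of 6.7 kcal/mol in electronic energy above the separated molecules at M06-2X/6-31G(d)//B3LYP-D3(BJ)/def2-SVP in the gas phase. With the third you have a barrier of 11.3 kcal/mol in electronic energy above the separated molecules at M06-2X/6-311+G(d,p)//B3LYP-D3(BJ)/def2-SVP in the gas phase. The fourth brings a barrier of 9.6 kcal/mol in electronic energy above the separated molecules at PBE0-D3(BJ)/def2-TZVP//B3LYP-D3(BJ)/def2-SVP in the gas phase. The fifth yields a barrier of 10.4 kcal/mol in electronic energy above the separated molecules at ωB97X-D/def2-SVP//B3LYP-D3(BJ)/def2-SVP in the gas phase.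

Now the two ends of the step, in that order again. The geometry's own level assigns the step a -43.4 kcal/mol reaction energy in electronic energy between the separate, relaxed molecules of the two sides at B3LYP-D3(BJ)/def2-SVP in the gas phase. The first single point assigns it a -35.7 kcal/mol reaction energy in electronic energy between the separate, relaxed molecules of the two sides at B3LYP/6-31G(d)//B3LYP-D3(BJ)/def2-SVP in the gas phase. Next stands a -47.7 kcal/mol reaction energy in electronic energy between the separate, relaxed molecules of the two sides at M06-2X/6-31G(d)//B3LYP-D3(BJ)/def2-SVP in the gas phase. The third single point has a -43.6 kcal/mol reaction energy in electronic energy between the separate, relaxed molecules of the two sides at M06-2X/6-311+G(d,p)//B3LYP-D3(BJ)/def2-SVP in the gas phase. The fourth has a -41.5 kcal/mol reaction energy in electronic energy between the separate, relaxed molecules of the two sides at PBE0-D3(BJ)/def2-TZVP//B3LYP-D3(BJ)/def2-SVP in the gas phase. The fifth closes the series with a -44.3 kcal/mol reaction energy in electronic energy between the separate, relaxed molecules of the two sides at ωB97X-D/def2-SVP//B3LYP-D3(BJ)/def2-SVP in the gas phase.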